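Two bonds have to break in `C[n:3]1[n:1][c:9](-c2cccc(C#N)c2)[o:2][c:7]1=O>>C[N-:3][N+:1]#[C:9]c1cccc(C#N)c1.O=[C:7]=[O:2]`: C9-O2 and N3-C7. The drawing shows no new bond between any two atoms. The ring on the left has five atoms, and the two breaks open it in two places. What has to be known about the bonds that stay? C7-O2 rises to a double bond, and C7 keeps its carbonyl oxygen. C9-N1 is drawn double in the ring and triple in the product, where N1 carries the positive formal charge and N3 the negative one.

As drawn, from left to right, this step is a loss of carbon dioxide from a 1,3,4-oxadiazol-2(3H)-one to a nitrile imine.

Two things are open. How high is the saddle point between these structures? And which energy, counted from where, does a sceptic mean by the word barrier?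

What follows is electronic energy at ωB97M-V/def2-TZVP on geometries from B3LYP-D3(BJ)/def2-SVP in the gas phase wherever nothing else is named, with each barrier counted from the minimum at the reactant end of the path.

On that footing the step has a 62.5 kcal/mol barrier in electronic energy above the minimum at the reactant end of the path at ωB97M-V/def2-TZVP//B3LYP-D3(BJ)/def2-SVP in the gas phase. What happens once the vibrations enter? The step then carries a 59.3 kcal/mol barrier in electronic energy with zero-point energy above the minimum at the reactant end of the path at ωB97M-V/def2-TZVP//B3LYP-D3(BJ)/def2-SVP in the gas phase. What of the thermal terms? Next comes a 60.0 kcal/mol barrier in enthalpy above the minimum at the reactant end of the path at ωB97M-V/def2-TZVP//B3LYP-D3(BJ)/def2-SVP in the gas phase.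

A free energy demands two further choices, and each has to be named. The harmonic treatment yields a 57.5 kcal/mol barrier in free energy (harmonic, 1 atm) above the minimum at the reactant end of the path at ωB97M-V/def2-TZVP//B3LYP-D3(BJ)/def2-SVP in the gas phase. What is the treatment of the low modes worth? Here the step has a 58.3 kcal/mol barrier in free energy (low modes after Grimme, 1 atm) above the minimum at the reactant end of the path at ωB97M-V/def2-TZVP//B3LYP-D3(BJ)/def2-SVP in the gas phase.

The standard state of a free energy is the reference concentration of each dissolved species, or the reference pressure of each gas, to which that free energy is referred. What does the other reference do to these two numbers? The harmonic case gives a 57.5 kcal/mol barrier in free energy (harmonic, 1 M) above the minimum at the reactant end of the path at ωB97M-V/def2-TZVP//B3LYP-D3(BJ)/def2-SVP in the gas phase. The Grimme case gives a 58.3 kcal/mol barrier in free energy (low modes after Grimme, 1 M) above the minimum at the reactant end of the path at ωB97M-V/def2-TZVP//B3LYP-D3(BJ)/def2-SVP in the gas phase.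

Where does the step lead? The step ends on a reaction energy of 49.0 kcal/mol in electronic energy between the minima at the two ends of the path at ωB97M-V/def2-TZVP//B3LYP-D3(BJ)/def2-SVP in the gas phase. The geometry method returns a reaction energy of 42.8 kcal/mol in electronic energy between the minima at the two ends of the path at B3LYP-D3(BJ)/def2-SVP in the gas phase.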